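`COc1ccccc1[C:6]#[N+:2][C-:9](C)[CH:8]=[CH2:4]`

A: One bond has to be made, C6-C4, and none is broken in `COc1ccccc1[C:6]#[N+:2][C-:9](C)[CH:8]=[CH2:4]>>COc1ccccc1[C:6]1=[N:2][C:9](C)=[CH:8][CH2:4]1`.

B: Walk me along the chain on the left.

A: C6 carries the methoxyphenyl ring and is drawn triple-bonded to N2, which bears the formal plus charge. The methoxy group stands on the ring carbon next to the one bearing C6. N2 is joined to C9, which bears the formal minus charge and a methyl group. C9 is joined to C8, and C8 is double-bonded to the methylene end C4.

B: Now the right side.

A: The molecule on the right holds a five-membered ring and no formal charge. Its members are C6, N2, C9, C8 and C4. C6-C4 is the new bond there, C8-C4 drops to a single bond, and C9-C8 rises to a double bond. C6-N2 is drawn triple on the left and double on the right.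

B: What kind of step is that?

A: The step drawn here, read from left to right, is a 1,5-electrocyclisation of a C-vinyl nitrile ylide.

B: Then the path itself, with its terms set out.

A: Two conventions first. The charges are IAO charges and the bond orders are of Wiberg's kind, in the IAO basis. Unless something else is named, an energy here is an electronic energy at B3LYP-D3(BJ)/def2-SVP in the gas phase and a barrier is counted from the minimum at the reactant end of the path. The path runs in one stage.

B: Where does the transition state lie?

A: The transition state is reached at 31% of the stretch of the path in which the bonds change.

B: How far has C6-C4 come there?

A: At the transition state the forming bond stands at 24% of its change in bond order; under 40% counts as early and over 60% as late, so it is early; the per cent of the stretch measures something else, the place on the way.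

B: How high is the barrier?

A: The calculation has a 12.2 kcal/mol barrier in electronic energy above the minimum at the reactant end of the path at B3LYP-D3(BJ)/def2-SVP in the gas phase. Beside it stands a 9.9 kcal/mol barrier in electronic energy above the minimum at the reactant end of the path at ωB97M-V/def2-TZVP//B3LYP-D3(BJ)/def2-SVP in the gas phase.

B: Then look at C6-C4 once more. What are its length and bond order at the point nearest the middle of the stretch?

A: At 49% of the stretch of the path in which the bonds change, the electronic energy at B3LYP-D3(BJ)/def2-SVP in the gas phase is 8.9 kcal/mol above the minimum at the reactant end of the path, with C6-C4 at 2.23 Å (bond order 0.53).

B: At what point of the stretch has C6-C4 gone through the midpoint of its change?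

A: C6-C4 reaches half of its change at 51% of the stretch of the path in which the bonds change.

B: Which distance separates C6 from C4 near the close of the stretch?

A: At 98% of the stretch of the path in which the bonds change, the electronic energy at B3LYP-D3(BJ)/def2-SVP in the gas phase is 30.3 kcal/mol below the minimum at the reactant end of the path, with C6-C4 at 1.66 Å (bond order 0.96). At 98% of that stretch the path is not yet at its end: the energy there lies 14.2 kcal/mol above the minimum at the product end of the path. For the step, the calculation gives a -44.5 kcal/mol reaction energy in electronic energy between the minima at the two ends of the path at B3LYP-D3(BJ)/def2-SVP in the gas phase. On the same geometries the more reliable ωB97M-V/def2-TZVP gives this step a reaction energy of -52.4 kcal/mol.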